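How does the azide group on this pyridine ring become part of a second ring, and what does the path between the two structures look like?

Let us begin at the reactant end of the path, with the structures themselves: `c1c[c:4]([N:1]=[N+:9]=[N-:6])[n:8]cc1C1OCCO1>>c1c[c:4]2[n:1][n:9][n:6][n:8]2cc1C1OCCO1`. As drawn, from left to right, this step is an azide-tetrazole ring closure.

Take the left side atom by atom. The six-membered ring is a pyridine. N8 is its ring nitrogen, and C4 is the carbon right next to it. C4 carries the azide group, a chain of three nitrogens: N1 is bonded to C4, N9 stands in the middle, and N6 sits at the open end of the chain. Opposite C4 in the pyridine ring, a carbon bears a five-membered ring with two oxygens, and that group is drawn the same on both sides.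

Now the right side. N6 is bonded to N8, and the chain has closed on the ring nitrogen. C4, N1, N9, N6 and N8 make up a new five-membered ring, which shares the atoms C4 and N8 with the six-membered ring. So N8-N6 is the one new bond, and in the drawing no bond breaks. Two of the other bonds in the new ring are C4-N1, drawn as a single bond on the left, and N9-N6, drawn as a double bond on the left.

That leaves several things open. Where along the path does the transition state lie, and how high is it? In how many stages do the bonds change? At what place does the new bond reach the middle of its change?

To follow the path with numbers, we need two conventions. Unless something else is named, an energy here is an electronic energy at B3LYP-D3(BJ)/def2-SVP in the gas phase, and a barrier is counted from the minimum at the reactant end of the path. Charges are IAO charges and bond orders are Wiberg bond orders in the IAO basis.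

The pair of atoms to watch is N8 and N6, the two that have to bond. 3% into the stretch of the path in which the bonds change, the electronic energy at B3LYP-D3(BJ)/def2-SVP in the gas phase stands at 14.3 kcal/mol above the minimum at the reactant end of the path; N8-N6 is 2.44 Å long (bond order 0.09).

Next, look for the saddle point of the path. The transition state comes at 47% of the stretch of the path in which the bonds change. Judged by how far the bond changes have come, the transition state is early. At this saddle point the calculation finds a barrier of 20.1 kcal/mol in electronic energy above the minimum at the reactant end of the path at B3LYP-D3(BJ)/def2-SVP in the gas phase. Right beside it the calculation places a barrier of 19.7 kcal/mol in electronic energy above the minimum at the reactant end of the path at ωB97M-V/def2-TZVP//B3LYP-D3(BJ)/def2-SVP in the gas phase.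

Now for the question of stages. Along the path the bonds change in one stage. And the new bond itself? N8-N6 reaches half of its change at 60% of the stretch of the path in which the bonds change.

Go on along the path and look at the pair N8 and N6 once more. 73% into the stretch of the path in which the bonds change, the electronic energy at B3LYP-D3(BJ)/def2-SVP in the gas phase stands at 16.2 kcal/mol above the minimum at the reactant end of the path; N8-N6 is 1.71 Å long (bond order 0.78). At 73% of that stretch the path is not yet at its end: the energy there lies 15.7 kcal/mol above the minimum at the product end of the path. The calculation gives a 0.5 kcal/mol reaction energy in electronic energy between the minima at the two ends of the path at B3LYP-D3(BJ)/def2-SVP in the gas phase. B3LYP-D3(BJ)/def2-SVP puts this step's reaction energy too high: on the same geometries ωB97M-V/def2-TZVP gives -5.4 kcal/mol. In electronic energy the step is therefore downhill, not uphill.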